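Let us put the reaction on the board: `C=CC[N+:1](=[CH2:3])[O-:9].N#C/[CH:8]=[CH:2]/C#N>>C=CC[N:1]1[CH2:3][C@@H:8](C#N)[C@H:2](C#N)[O:9]1`. Two bonds have to be made, C3-C8 and O9-C2, and neither of them exists on the left. Nothing has to be broken outright: C3-N1 drops to a single bond and C8-C2 drops to a single bond. Look at the left side with us. N1 carries the positive charge and O9 the negative one, C3 is a methylene end, and the allyl group sits on N1 and stays as drawn on both sides. In the other partner, C8 and C2 each hold one hydrogen and one cyano group. Now the right side. C3 is bonded to N1 and C8, O9 is bonded to N1 and C2, and the formal charges are gone. We can walk round a ring of five atoms: N1, C3, C8, C2, O9, and back to N1. C8 and C2 are stereocentres as drawn, each with a hydrogen, a cyano group and two ring neighbours. As drawn, from left to right, this step is a 1,3-dipolar cycloaddition of a nitrone to an alkene.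

Before we follow the path, we agree on our terms: unless the sentence names something else, read every energy as electronic energy at B3LYP-D3(BJ)/def2-SVP in the gas phase and every barrier as measured from the complex of the two partners. And for the bonds, by bond order is meant the Wiberg bond order in the IAO basis, by charge the IAO charge. Three matters are open, and we take them as the path brings them: the height of the climb, the place of the transition state, and how far the bond changes have come there.

We start by stopping at a point on the climb and looking at the pair C3-C8 and O9-C2. Once 25% of the stretch of the path in which the bonds change lies behind, the electronic energy at B3LYP-D3(BJ)/def2-SVP in the gas phase has come to 6.4 kcal/mol above the complex of the two partners; C3-C8 measures 2.41 Å (bond order 0.17), O9-C2 measures 2.24 Å (0.19).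

With C3 and C8, O9 and C2 still in view, how high does the climb go? The calculation gives a barrier of 10.4 kcal/mol above the complex of the two partners, in electronic energy at B3LYP-D3(BJ)/def2-SVP in the gas phase. Beside it stands a barrier of 11.8 kcal/mol above the complex of the two partners, in electronic energy at ωB97M-V/def2-TZVP//B3LYP-D3(BJ)/def2-SVP in the gas phase.

Where on the way does the transition state lie? The transition state comes at 51% of the stretch of the path in which the bonds change.

And how far have the bond changes come at that transition state? Judged by how far the bond changes have come at the transition state, 43% on average (under 40% early, over 60% late), the transition state is central; the per cent of the stretch says where it lies on the way, which is another measure. The path runs in one stage.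

Now we go on to look at C3 and C8, O9 and C2 once more. Once 97% of the stretch of the path in which the bonds change lies behind, the electronic energy at B3LYP-D3(BJ)/def2-SVP in the gas phase has come to 9.3 kcal/mol below the complex of the two partners; C3-C8 measures 1.60 Å (bond order 0.90), O9-C2 measures 1.59 Å (0.85).

The point at 97% of that stretch is not the path's end: its energy stands 5.0 kcal/mol above the minimum at the product end of the path. The step has a -14.3 kcal/mol reaction energy between the minima at the two ends of the path, in electronic energy at B3LYP-D3(BJ)/def2-SVP in the gas phase. B3LYP-D3(BJ)/def2-SVP puts this step's reaction energy too high: on the same geometries ωB97M-V/def2-TZVP gives -23.7 kcal/mol.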